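Start with the groups on and next to the reacting atoms, as you can read them in `O=S(=O)(c1ccccc1)[CH:6]=[N+:9]=[N-:4].C/[CH:5]=[CH:3]\C=O>>C[C@@H:5]1[C@H:6](S(=O)(=O)c2ccccc2)[N:9]=[N:4][C@@H:3]1C=O`. As drawn, from left to right, this step is a 1,3-dipolar cycloaddition of a diazo compound to an alkene.

Which molecule is which? The diazo compound is `[N-:4]=[N+:9]=[CH:6]S(=O)(=O)c1ccccc1`, and the alkene is `C/C=C\C=O`. What sits on the diazo carbon, C6? You find one hydrogen and a phenylsulfonyl group, attached through sulfur, and C6 is doubly bonded to N9. N9 carries the formal positive charge and is doubly bonded to the end atom, N4, which carries the formal negative charge. N4 bears no substituent. You therefore have a chain of three reacting atoms, C6, N9 and N4.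

Now look at the alkene. Its double bond joins C5 and C3, and each of these carbons has one hydrogen. C5 also carries a methyl group. C3 also carries a formyl group, whose carbon-oxygen double bond stands next to the reacting carbon. The methyl and formyl groups are drawn on the same side of the double bond, which makes this a cis alkene.

Which ends meet? Read the labels: the carbon with the phenylsulfonyl group meets the carbon with the methyl group, and the end nitrogen meets the carbon with the formyl group. Two bonds form, C6-C5 and N4-C3. C6-N9 drops to a single bond, and C5-C3 drops to a single bond. At the saddle point the reacting atoms form a ring of five atoms, and the formyl group there is s-cis to the reacting C5-C3 double bond.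

What is new in `C[C@@H:5]1[C@H:6](S(=O)(=O)c2ccccc2)[N:9]=[N:4][C@@H:3]1C=O`? You see a five-membered ring closed by those two new bonds, with a double bond drawn between N4 and N9, no formal charges, and defined stereocentres at C3, C5 and C6.

B3LYP-D3(BJ)/def2-SVP, gas phase, for energies, geometries and harmonic frequencies alike; in this class two molecules meet at the saddle point, and both barriers count from the separated molecules.

Zero-point energy is what a molecule's vibrations keep at absolute zero; a barrier takes in its change from starting point to saddle point.

The barrier goes from 8.5 kcal/mol in electronic energy to 10.2 kcal/mol with zero-point energy: by +1.7 kcal/mol.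

Over 641 counted reactions of the class: a median of +1.6 kcal/mol, +1.2 kcal/mol to +2.0 kcal/mol for four in five.

Among these reactions a correction of +1.6 kcal/mol brought the electronic barrier to the one with zero-point energy, within a margin of 0.4 kcal/mol, in at least four cases in five.

This reaction's own sum, 10.1 kcal/mol, misses the computed 10.2 kcal/mol by 0.1 kcal/mol: inside the margin. B3LYP-D3(BJ)/def2-SVP puts this step's electronic barrier too low: on the same geometries ωB97M-V/def2-TZVP gives 16.0 kcal/mol.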